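`C[C:4](=O)[C@H:3](C)C[C:5](C)=[CH2:7]`

The ring in which the bonds change holds four atoms at the saddle point, C3, C4, C5 and C7, and the step is drawn as `C[C:4](=O)[C@H:3](C)C[C:5](C)=[CH2:7]>>C[C:4](=O)[CH2:7][C@:5]1(C)C[C@H:3]1C`. The steps of one class all share one pattern of changing bonds between the same elements; in this step two carbon-carbon bonds form, a carbon-carbon bond breaks and a carbon-carbon double bond becomes a single bond; the members are steps that start from one molecule, taken from a public data set and computed anew. Of a structure only the changing bonds, and which of them have an atom in common, decide on membership; 10 non-hydrogen atoms is the largest member's size. The reactant is an open-chain ketone with a terminal alkene. C4 is the carbonyl carbon; beside its oxygen it carries a methyl group and its bond to C3. C3 carries a hydrogen and a methyl group, and a methylene group links it to C5. C5 is the inner carbon of the alkene and carries a methyl group, and C7 is the methylene end of the double bond. C3-C4 breaks and C4-C7 forms: the acetyl group, which is C4 with its methyl group and oxygen, leaves C3 and is bonded to C7. C3-C5 forms and closes a three-membered ring of C3, C5 and the methylene carbon that linked them. C5-C7 drops to a single bond. The product is a cyclopropane in which C3 bears a hydrogen and a methyl group, and C5 bears a methyl group and C7, now a methylene group joined to the acetyl carbon C4. The two barriers are taken from the minimum at the reactant end of the path; one level serves throughout, B3LYP-D3(BJ)/def2-SVP in the gas phase, for geometries and harmonic frequencies too; in this class one molecule passes through the saddle point. Vibrations keep half a quantum each even at absolute zero: the zero-point energy; its change on the way to the saddle point goes into the barrier. This step's barrier: 65.3 kcal/mol in electronic energy, 63.7 kcal/mol with zero-point energy; the correction is -1.6 kcal/mol. 257 steps of the class are counted: their median correction is -2.0 kcal/mol, and four of five run from -3.1 kcal/mol to -1.3 kcal/mol; this step's correction lies inside that range. Taking 2.0 kcal/mol off the electronic barrier of each of these steps gave the one with zero-point energy to within 1.1 kcal/mol in at least four cases in five: the margin to keep. For this step the median correction gives 63.3 kcal/mol, the computed barrier 63.7 kcal/mol: a gap of 0.4 kcal/mol, inside the margin.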